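Notes to self on this step, starting from the drawing. In `C[N+:4](=[CH2:9])[N-:7]C(=O)C(F)(F)F` the middle atom N4 carries a methyl group and the formal plus charge, and it is double-bonded to C9, a methylene end. Next to it, N7 carries the formal minus charge and an acyl group: a carbonyl whose carbon bears a trifluoromethyl group. In `C[Se][CH:1]=[CH2:3]` C1 carries a methylseleno group and one hydrogen, while C3 is the methylene end of the double bond. On the other side stands `C[Se][C@H:1]1[N:7](C(=O)C(F)(F)F)[N:4](C)[CH2:9][CH2:3]1`. Its ring has five atoms, two of them neighbouring nitrogens. Reading the labels round the ring gives C1, N7, N4, C9, C3 and back to C1.

As drawn, from left to right, this step is a 1,3-dipolar cycloaddition of an azomethine imine to an alkene.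

Two bonds form: C9-C3 joins the two methylene ends, and N7-C1 joins the nitrogen with the acyl group to the carbon with the selenium. C9-N4 drops to a single bond. C3-C1 drops to a single bond. The methylseleno group stays on C1, the acyl group on N7 and the methyl group on N4. The drawing leaves open how high the path goes, where its transition state lies, and how C9-C3 and N7-C1 divide the work.

The setting, unless another is named: electronic energy, B3LYP-D3(BJ)/def2-SVP, the gas phase, with a barrier measured from the complex of the two partners. The charges are IAO charges and the bond orders are of Wiberg's kind, in the IAO basis.

The atoms to keep in view from here on are C9 and C3 on one side, N7 and C1 on the other. The point at 1% of the stretch of the path in which the bonds change has an electronic energy at B3LYP-D3(BJ)/def2-SVP in the gas phase of 3.4 kcal/mol above the complex of the two partners, with 2.74 Å for C9-C3 (bond order 0.07), 2.77 Å for N7-C1 (0.04).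

Where does the transition state lie? The transition state lies at 34% of the stretch of the path in which the bonds change. How high is it? The calculation has an 8.1 kcal/mol barrier at B3LYP-D3(BJ)/def2-SVP in the gas phase, in electronic energy, above the complex of the two partners. Beside it stands a 13.1 kcal/mol barrier at ωB97M-V/def2-TZVP//B3LYP-D3(BJ)/def2-SVP in the gas phase, in electronic energy, above the complex of the two partners.

How far have the bond changes come at that transition state? Judged by how far the bond changes have come at the transition state, 30% on average (under 40% early, over 60% late), the transition state is early; the per cent of the stretch says where it lies on the way, which is another measure. Which of the two new bonds has come further there? At the transition state, C9-C3 is further along than N7-C1.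

Do C9-C3 and N7-C1 change together or one after the other? Along the path C9-C3 changes before N7-C1. In numbers, C9-C3 reaches half of its change at 37% of the stretch of the path in which the bonds change, and N7-C1 reaches half of its change at 69% of that stretch. The path has a single stage.

Now back to N7, C1 and the pair C9 and C3. The point at 74% of the stretch of the path in which the bonds change has an electronic energy at B3LYP-D3(BJ)/def2-SVP in the gas phase of 6.2 kcal/mol below the complex of the two partners, with 1.57 Å for C9-C3 (bond order 0.93), 2.05 Å for N7-C1 (0.55).

From the point at 74% of that stretch the energy has 28.9 kcal/mol yet to fall to the minimum at the product end of the path. For the step as a whole, the calculation has a reaction energy of -35.1 kcal/mol at B3LYP-D3(BJ)/def2-SVP in the gas phase, in electronic energy, between the minima at the two ends of the path.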